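`O=[S@:5](C1CCCC1)[O:1][CH2:9][C:2]#[CH:3]`

Sulfur S5 of the sulfinate `[CH:3]#[C:2][CH2:9][O:1][S@:5](=O)C1CCCC1` carries a cyclopentyl ring, a doubly bonded oxygen and the singly bonded O1, and it is drawn with a defined configuration. O1 links S5 to the methylene carbon C9, and C9 carries the terminal alkyne C3-C2, whose end C3 bears one hydrogen. The reaction as drawn is `O=[S@:5](C1CCCC1)[O:1][CH2:9][C:2]#[CH:3]>>O=[S:5](C1CCCC1)([CH:3]=[C:2]=[CH2:9])=[O:1]`. The step drawn here, read from left to right, is a [2,3] rearrangement of a propargyl sulfinate to an allenyl sulfone. Between the alkyne end and sulfur, C3-S5 forms, and C9-O1 breaks. O1-S5 rises to a double bond and C2-C9 rises to a double bond, while C3-C2, a triple bond in the reactant, is a double bond in the product. At the saddle point the reacting atoms S5, O1, C9, C2 and C3 form a ring of five atoms. In the product `[CH2:9]=[C:2]=[CH:3][S:5](=O)(=[O:1])C1CCCC1`, S5 bears two doubly bonded oxygens and C3, and the allene chain of C3, C2 and C9 ends in a methylene at C9. Both barriers are electronic energies in the gas phase, counted from the reactant at its lowest located minimum, on geometries from B3LYP-D3(BJ)/def2-SVP. The barrier of this step: 30.3 kcal/mol at M06-2X/def2-TZVP; 27.3 kcal/mol at ωB97M-V/def2-TZVP; the move, -3.0 kcal/mol. In its class the 85 steps computed alike have a median move of -2.7 kcal/mol; eight of ten are found in the span from -3.8 kcal/mol to -1.9 kcal/mol: this step lies inside that span. The barrier at ωB97M-V/def2-TZVP of a next step computed alike is estimated by its barrier at M06-2X/def2-TZVP with the class's median added, give or take 1.1 kcal/mol: among the steps counted the allowance covered eight of ten or more. This step's own barriers, 30.3 kcal/mol at M06-2X/def2-TZVP and 27.3 kcal/mol at ωB97M-V/def2-TZVP, differ by 3.0 kcal/mol; adding the median gives 27.6 kcal/mol and leaves 0.3 kcal/mol: within the allowance. This step is itself among the 85 steps counted.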